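The bonds to be made and broken are read from `N#C[C@H:6]1[C:1](=O)[CH:5]=[C:2]1C1CC1>>N#C/[CH:6]=[C:2](/C1CC1)[CH:5]=[C:1]=O`. C1-C6 breaks, C1-C5 rises to a double bond, C2-C6 rises to a double bond, and C5-C2 drops to a single bond. Of these four, C1-C6 is the one that vanishes from the drawing; the other three join the same pairs of atoms on both sides of the arrow, so the skeleton acquires no new connection.

The reactant `N#C[C@H:6]1[C:1](=O)[CH:5]=[C:2]1C1CC1` is a cyclobutenone: a four-membered ring that runs C1, C5, C2, C6 and closes back on C1. C1 is the carbonyl carbon. C5 carries one hydrogen and is joined by the ring double bond to C2. C2 carries the cyclopropyl group. C6 carries the cyano group and one hydrogen, and it is the stereocentre as drawn.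

Cutting C1-C6 leaves an open chain of C6, C2, C5 and C1, with the oxygen at its end. That chain is the product `N#C/[CH:6]=[C:2](\[CH:5]=[C:1]=O)C1CC1`, a ketene: C1 now has double bonds to C5 and to oxygen. C6 has a double bond to C2 and has ceased to be a stereocentre; the structure as drawn places the cyano group on the same side of that double bond as C5. The three-membered ring of the cyclopropyl group and the cyano group come through unchanged. How high is the barrier to this ring opening?

Energies are electronic, at B3LYP-D3(BJ)/def2-SVP; the barrier is counted from the minimum at the reactant end of the path; each number in a solvent rests on single points at the gas-phase geometries and is set against the gas phase; 0.5 kcal/mol or less counts as about the same. The calculation gives the ring opening a barrier of 20.8 kcal/mol in the gas phase. In the reactant, C1 is bonded to C5, C6 and oxygen; in the product, to C5 and oxygen alone. With the conductor-like model, acetonitrile lowers the barrier by 0.4 kcal/mol; toluene lowers it by 0.2 kcal/mol: both count as about the same as in the gas phase. C5 keeps its one hydrogen on both sides of the arrow, and C6 keeps its own. With SMD, acetonitrile lowers the barrier by 0.1 kcal/mol; toluene raises it by 0.3 kcal/mol: both count as about the same as in the gas phase. Which of the two continuum models is used, the conductor-like one or SMD, moves the barrier by no more than 0.5 kcal/mol for either solvent. The charges are IAO charges. The labelled atoms are C1, the carbonyl carbon; C5, the ring carbon bearing hydrogen; C2, the ring carbon bearing the cyclopropyl group; and C6, the ring carbon bearing the cyano group; at them C1-C6 breaks, C1-C5 and C2-C6 rise to double bonds, and C5-C2 drops to a single bond. The labelled atoms bear 0.22 e more charge, whatever its sign, at the transition state than at the reactant end of the path. Take 100 steps computed alike whose labelled atoms bear over 0.10 e more charge, signs aside, at the transition state: acetonitrile in the conductor-like model lowers the barrier in 64 of them, leaves it about the same in 21 and raises it in 15; this step is among the 21 with about the same barrier; in SMD acetonitrile leaves this step's barrier about the same.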